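`C[C:6](C)([C:7]#N)[C:8](C)(C)[NH2:3]`

Any chemist starts by reading the drawing. C6 carries two methyl groups and a cyano group, attached through its carbon C7. Its neighbour C8 carries two methyl groups and an amino group, attached through N3. Neither C6 nor C8 has a hydrogen on it. The reaction as drawn is `C[C:6](C)([C:7]#N)[C:8](C)(C)[NH2:3]>>C[C:6](C)=[C:8](C)C.N#[C:7][NH2:3]`. One bond forms, N3-C7, and two bonds break, C6-C7 and C8-N3, while C8-C6 rises to a double bond. The two hydrogens stay on N3, and the triple bond from C7 to its nitrogen is drawn on both sides of the arrow. The reacting atoms C6, C7, N3 and C8 form a ring of four atoms at the transition state.

The forecaster thought that this four-centre exchange would carry a large penalty. It reasoned that reaching the alkene with its four methyl groups would pay back part of that penalty. The forecaster argued that C7 would be the natural partner for the lone pair on N3. It expected N3-C7 to change before C8-N3. It reasoned that C8-N3 would lag because both centres of the alkene would need to flatten at once. The forecaster concluded that the transition state would be central on balance. It pictured a path in two stages, with a distinct phase of bond breaking behind the transition state.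

Now to the calculation. Here barriers are counted from the minimum at the reactant end of the path; unless something else is named they are given in electronic energy, in the gas phase, at B3LYP-D3(BJ)/def2-SVP. Also, by bond order is meant the Wiberg bond order in the IAO basis, by charge the IAO charge.

Start with N3-C7 and the two bonds that must break. 3% into the stretch of the path in which the bonds change, the electronic energy at B3LYP-D3(BJ)/def2-SVP in the gas phase stands at 22.6 kcal/mol above the minimum at the reactant end of the path; N3-C7 is 2.06 Å long (bond order 0.16), C6-C7 is 1.49 Å long (0.98), C8-N3 is 1.48 Å long (0.98).

Where does the transition state lie? The transition state comes at 51% of the stretch of the path in which the bonds change.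

Now read N3-C7, C6-C7 and C8-N3 again at that spot. 51% into the stretch of the path in which the bonds change, the electronic energy at B3LYP-D3(BJ)/def2-SVP in the gas phase stands at 67.9 kcal/mol above the minimum at the reactant end of the path; N3-C7 is 1.50 Å long (bond order 0.85), C6-C7 is 1.64 Å long (0.73), C8-N3 is 2.06 Å long (0.43).

The climb comes out as a 77.2 kcal/mol barrier in electronic energy above the minimum at the reactant end of the path at ωB97M-V/def2-TZVP//B3LYP-D3(BJ)/def2-SVP in the gas phase. Beside it stands a 67.9 kcal/mol barrier in electronic energy above the minimum at the reactant end of the path at B3LYP-D3(BJ)/def2-SVP in the gas phase. The blind forecast of 52.0 kcal/mol for the barrier in electronic energy above the minimum at the reactant end of the path at B3LYP-D3(BJ)/def2-SVP in the gas phase was 15.9 kcal/mol too low.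

On where the saddle sits, the blind forecast that the transition state would be central holds: judged by how far the bond changes have come at the transition state, 52% on average (under 40% early, over 60% late), the transition state is central; the per cent of the stretch says where it lies on the way, which is another measure.

Do the bonds change one after the other? Along the path N3-C7 changes before C6-C7, and along the path C6-C7 lags behind C8-N3.

Between N3-C7 and C8-N3, the blind forecast that N3-C7 would change before C8-N3 along the path has the numbers leaning in its favour: they put N3-C7 ahead, though not by enough on every measure for a firm call. The forecast that the path would run in two stages does not hold: the path runs in one stage.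

Finally, the point at 51% of the stretch of the path in which the bonds change is not the path's end: its energy stands 54.3 kcal/mol above the minimum at the product end of the path. The calculation gives a 13.6 kcal/mol reaction energy in electronic energy between the minima at the two ends of the path at B3LYP-D3(BJ)/def2-SVP in the gas phase.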